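A: In `C[C:2](=[CH2:9])[CH:7](N)[CH:6](C)[CH3:5]>>C[CH:6]=[CH2:5].C[C:2]([CH3:9])=[CH:7]N`, how far does the barrier depend on the kind of calculation, and what should I allow for on a next step of this sort?

B: Begin with the bonds to be made and broken: C9-H5 forms, while H5-C5 and C7-C6 break. This step is classed by the bonds that change in it: a carbon-hydrogen bond forms, a carbon-carbon bond breaks, a carbon-hydrogen bond breaks, two carbon-carbon single bonds become double bonds and a carbon-carbon double bond becomes a single bond; the other members are steps that start from one molecule, taken from two public data sets and computed anew, that share this pattern. In the steps of one class the same bonds change and the same ones share an atom; the members have at most 10 non-hydrogen atoms. The reactant, `[CH2:9]=[C:2](C)[CH:7](N)[CH:6](C)[CH3:5]`, is an open-chain primary amine. C7 carries the amino group and one hydrogen, and it stands between two carbons. One of them is C2, which bears a methyl group and the double bond to the methylene end C9. The other is C6, which bears a methyl group, one hydrogen and the methyl carbon C5. H5 is one of the three hydrogens on C5, and it passes from C5 to C9. At the saddle point the reacting atoms form a ring of six atoms. Two molecules come out of the step. In propene, `[CH2:5]=[CH:6]C`, C6-C5 rises to a double bond. In `C[C:2]([CH3:9])=[CH:7]N`, C2-C7 rises to a double bond and C9-C2 drops to a single bond; C9 is now a methyl carbon on C2, and C7 bears the amino group and one hydrogen. Geometries from B3LYP-D3(BJ)/def2-SVP; on them electronic energies in the gas phase, barriers from the minimum at the reactant end of the path. The barrier of this step: 51.8 kcal/mol at B3LYP-D3(BJ)/def2-SVP; 60.2 kcal/mol at ωB97M-V/def2-TZVP; the move, +8.4 kcal/mol. The class's own record, 50 steps computed alike: a median move of +6.9 kcal/mol, eight of ten from +5.2 kcal/mol to +10.1 kcal/mol: this step lies inside that span. Take the barrier at B3LYP-D3(BJ)/def2-SVP of a next step computed alike and add the median of its class; the barrier at ωB97M-V/def2-TZVP should lie within 3.2 kcal/mol of that: eight of ten or more of the counted steps lay inside. If nothing is added, this step's barrier at B3LYP-D3(BJ)/def2-SVP is 8.4 kcal/mol off the one at ωB97M-V/def2-TZVP; once the median is added the distance is 1.5 kcal/mol (the sum: 58.7 kcal/mol): within the allowance. This step is itself among the 50 steps counted.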